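`C/[C:8](=[N:2]\O)[CH:3](C)[C:4]#N`

Student: In this shift of the cyano group from carbon to nitrogen, where along the path does the transition state lie, and how high is it?

Tutor: Begin with the ring in which everything happens. The reacting atoms N2, C8, C3 and C4 form a ring of four atoms at the transition state. In the reactant `C/[C:8](=[N:2]\O)[CH:3](C)[C:4]#N` three of its sides are already bonds: C8 is double-bonded to N2, C8 is single-bonded to C3, and C3 carries the cyano carbon C4. The fourth side, between N2 and C4, is open. In the product `C/[C:8]([N:2](O)[C:4]#N)=[CH:3]/C` the cyano group stands on nitrogen, and N2 still holds its hydroxyl group.

Now read off the bonds. N2-C4 forms. C3-C4 breaks. C3-C8 rises to a double bond, and C8-N2 drops to a single bond. The whole change is written `C/[C:8](=[N:2]\O)[CH:3](C)[C:4]#N>>C/[C:8]([N:2](O)[C:4]#N)=[CH:3]/C`.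

That leaves several things open. How many stages does the path have? Where on it does the transition state lie? At what points are N2-C4 and C3-C4 each half changed? And how high is the barrier?

Two conventions come next. For the bonds, bond orders are Wiberg bond orders in the IAO basis. For the energies, energies are given in electronic energy at B3LYP-D3(BJ)/def2-SVP in the gas phase, unless something else is named, and a barrier is counted from the minimum at the reactant end of the path.

On the number of stages, the path runs in one stage.

We walk from the reactant end. At our opening stop, look at the open side of the ring, from N2 to C4, and at the side that holds the cyano group on C3. The calculation finds that at 25% of the stretch of the path in which the bonds change the electronic energy at B3LYP-D3(BJ)/def2-SVP in the gas phase is 44.7 kcal/mol above the minimum at the reactant end of the path, with N2-C4 at 1.85 Å (bond order 0.27), C3-C4 at 1.53 Å (0.95).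

Next, ask of each of these two bonds where it passes its midpoint. For the new bond, N2-C4 is half changed at 46% of the stretch of the path in which the bonds change. For the bond to the cyano carbon, C3-C4 is half changed at 65% of that stretch.

Then comes the top of the path. According to the computed profile, the transition state lies at 69% of that stretch. Moreover, judged by how far the bond changes have come, the transition state is late.

Past the top, look again at the same two sides of the ring, and at the energy. There, at 74% of the stretch of the path in which the bonds change the electronic energy at B3LYP-D3(BJ)/def2-SVP in the gas phase is 69.0 kcal/mol above the minimum at the reactant end of the path, with N2-C4 at 1.43 Å (bond order 0.97), C3-C4 at 2.04 Å (0.34).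

Finally, your question on the height. The path's own level yields a barrier of 69.9 kcal/mol in electronic energy above the minimum at the reactant end of the path at B3LYP-D3(BJ)/def2-SVP in the gas phase. On the same geometries, a second level puts beside it a barrier of 75.5 kcal/mol in electronic energy above the minimum at the reactant end of the path at ωB97M-V/def2-TZVP//B3LYP-D3(BJ)/def2-SVP in the gas phase.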